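`FC(F)(F)[C:4]#[N+:2][O-:5].O=C1C=CC(=O)[CH:7]=[C:9]1F`

Two bonds have to be made: C4-C7 forms and O5-C9 forms. No bond is broken outright. In the drawn structures C4-N2 drops to a double bond from a triple one, and C7-C9 drops to a single bond. The reactants are `FC(F)(F)[C:4]#[N+:2][O-:5]`, whose carbon C4 carries the trifluoromethyl group and whose oxygen O5 holds the formal negative charge, and `O=C1C=CC(=O)[CH:7]=[C:9]1F`, a six-membered ring with two carbonyl groups in which C9 bears fluorine and C7 bears hydrogen. The product `O=C1C=CC(=O)[C@@H:7]2[C:4](C(F)(F)F)=[N:2][O:5][C@:9]12F` holds both new bonds. At the saddle point the reacting atoms form a ring of five atoms: C4, N2, O5, C9 and C7.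

What has to be known before any barrier is quoted? The level at which the structures were found, and what is being counted from where. On that point, what follows is electronic energy at B3LYP-D3(BJ)/def2-SVP in the gas phase wherever nothing else is named, with each barrier counted from the separated molecules. The saddle point and the minima on both sides were optimised there; every other level enters as a single point on those structures.

How much of a quoted barrier belongs to the level that is named with it? The sceptic asks what each change of level does. For this saddle point, in electronic energy in the gas phase, the change from B3LYP-D3(BJ)/def2-SVP to M06-2X/6-31G(d)//B3LYP-D3(BJ)/def2-SVP raises the barrier, counted from the separated molecules, by 3.6 kcal/mol. What if the same functional name comes with the other basis set? Then in electronic energy in the gas phase, the change from B3LYP-D3(BJ)/def2-SVP to M06-2X/def2-TZVP//B3LYP-D3(BJ)/def2-SVP raises the barrier, counted from the separated molecules, by 8.4 kcal/mol. And the remaining level? Here in electronic energy in the gas phase, the change from B3LYP-D3(BJ)/def2-SVP to ωB97X-D/6-311+G(d,p)//B3LYP-D3(BJ)/def2-SVP raises the barrier, counted from the separated molecules, by 5.7 kcal/mol.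

Which barriers stand behind these shifts? In the same order of levels, keeping the structures of the saddle point and of the minima on both sides as B3LYP-D3(BJ)/def2-SVP gave them, the barrier in electronic energy above the separated molecules in the gas phase is 6.1 kcal/mol at B3LYP-D3(BJ)/def2-SVP, 9.7 kcal/mol at M06-2X/6-31G(d), 14.4 kcal/mol at M06-2X/def2-TZVP and 11.8 kcal/mol at ωB97X-D/6-311+G(d,p).

What of the energy set free once both bonds are closed? The geometry's own level yields a reaction energy in electronic energy between the separate, relaxed molecules of the two sides at B3LYP-D3(BJ)/def2-SVP in the gas phase that comes to -42.8 kcal/mol. The second level in the list has a reaction energy in electronic energy between the separate, relaxed molecules of the two sides at M06-2X/6-31G(d)//B3LYP-D3(BJ)/def2-SVP in the gas phase that comes to -54.5 kcal/mol. With the other basis set the calculation finds a reaction energy in electronic energy between the separate, relaxed molecules of the two sides at M06-2X/def2-TZVP//B3LYP-D3(BJ)/def2-SVP in the gas phase that comes to -46.9 kcal/mol. The final single points come with a reaction energy in electronic energy between the separate, relaxed molecules of the two sides at ωB97X-D/6-311+G(d,p)//B3LYP-D3(BJ)/def2-SVP in the gas phase that comes to -47.2 kcal/mol.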